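`O=[C:5]1[CH2:8][CH:4]=[C:1](C(F)(F)F)[CH2:2][O:9]1>>O=[C:5]=[O:9].FC(F)(F)[C:1]([CH:4]=[CH2:8])=[CH2:2]`

`CC(=O)N(C)[C:1]1=[CH:4][CH2:8][C:5](=O)[O:9][CH2:2]1>>CC(=O)N(C)[C:1]([CH:4]=[CH2:8])=[CH2:2].O=[C:5]=[O:9]`

Taken from left to right as drawn, each of the two reactions is a retro-hetero-Diels-Alder loss of carbon dioxide from a 3,6-dihydro-2-pyranone to a diene.

One group separates the two structures: on C1 the trifluoromethyl member carries a trifluoromethyl group, and the acetyl(methyl)amino member carries an acetyl(methyl)amino group, attached through its nitrogen. On the left-hand side of each reaction stands one molecule, a six-membered ring of C1, C2, O9, C5, C8 and C4, with a ring double bond C4-C1 and a carbonyl oxygen on C5. On the right-hand side stand two molecules: carbon dioxide, built from C5, O9 and the carbonyl oxygen, and an open-chain diene with the carbon sequence C2, C1, C4, C8. In both members the ring is cut at two places: C8-C5 breaks and C2-O9 breaks. The right-hand side has three double bonds that the left-hand side lacks: C8-C4, C1-C2 and O9-C5. C4-C1 drops to a single bond. The changed group sits directly on C1, an atom whose bonds change, on both sides. In the ring, C1 is next to C2, one end of a broken bond. In the diene, C1 is an inner carbon, between the new double bond C1-C2 and the single bond C4-C1.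

One definition serves both members: right-hand side less left-hand side, taken between the separate, relaxed molecules of the two sides; structures are not part of the comparison: reactants and products are those optimised at B3LYP-D3(BJ)/def2-SVP for both levels; the four reaction energies are electronic energies, computed for the gas phase; a difference of 1.0 kcal/mol or less is too close to call; above that, the lower reaction energy is the more negative or less positive one.

Taken at B3LYP-D3(BJ)/def2-SVP, the reaction energy is 2.7 kcal/mol in the trifluoromethyl member's case and 1.8 kcal/mol in the acetyl(methyl)amino member's; with a difference of 0.9 kcal/mol no lower member is named.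

For the reaction energy at B3LYP-D3(BJ)/def2-TZVP the calculation returns -3.5 kcal/mol for the trifluoromethyl member and -4.6 kcal/mol for the acetyl(methyl)amino member; the acetyl(methyl)amino member's reaction energy is the lower of the two, by 1.1 kcal/mol.

On paper, the acetyl(methyl)amino member's reaction forwards and the trifluoromethyl member's backwards add up to an exchange, whose energy is the acetyl(methyl)amino member's reaction energy less the trifluoromethyl member's.

On going from B3LYP-D3(BJ)/def2-SVP to B3LYP-D3(BJ)/def2-TZVP the reaction energy of the trifluoromethyl member shifts by -6.2 kcal/mol, the one of the acetyl(methyl)amino member by -6.4 kcal/mol: the difference goes from -0.9 kcal/mol to -1.1 kcal/mol, a change of 0.2 kcal/mol.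

The count for this class covers 387 pairs built from 306 reactions: the median sizes are 6.6 kcal/mol for the shift of a reaction energy and 0.3 kcal/mol for the change of a difference; in eight pairs out of ten the change stays at 0.8 kcal/mol or less; of 285 pairs with a lower member at B3LYP-D3(BJ)/def2-SVP, that member is still the lower at B3LYP-D3(BJ)/def2-TZVP in 259, the other one in none, and the call is too close in 26; the pairs counted for the class include this pair.

If a further pair from the class is to be judged, the difference at B3LYP-D3(BJ)/def2-TZVP can be put equal to the one at B3LYP-D3(BJ)/def2-SVP, a rule that is off by 0.8 kcal/mol or less eight times out of ten; the lower member stays the lower in 259 of 285 pairs that can be ranked; for a single reaction energy the median shift is 6.6 kcal/mol: at least twice a difference's 0.3 kcal/mol; what is measured is the change of level, not the error of either level.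

The rule, applied to this pair, misses by 0.2 kcal/mol, within the 0.8 kcal/mol allowed; at B3LYP-D3(BJ)/def2-SVP no lower member can be named, while at B3LYP-D3(BJ)/def2-TZVP the acetyl(methyl)amino member lies lower.

How often such an estimate holds was counted on some computed cases of the class; for further cases it may hold less often.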